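`CC(C)/[CH:6]=[S+:1]/[O-:8].O=C[CH:2]=[CH2:7]>>CC(C)[C@H:6]1[S:1][O:8][C@H:2](C=O)[CH2:7]1`

`CC(C)/[CH:6]=[S+:1]/[O-:8].FC(F)(F)[CH:2]=[CH2:7]>>CC(C)[C@@H:6]1[S:1][O:8][C@@H:2](C(F)(F)F)[CH2:7]1`

Each of the two reactions drawn here, read from left to right, is a 1,3-dipolar cycloaddition of a sulfine (a thiocarbonyl oxide) to an alkene.

The single change between the two structures is the group on C2: the formyl member carries a formyl group there, the trifluoromethyl member a trifluoromethyl group. The sulfine is the same molecule in both drawings. It has an isopropyl group on C6, and C6 is double-bonded to S1, which carries the positive charge. S1 is joined to O8, which carries the negative charge. The partner is a terminal alkene with a double bond between C2 and C7, where C7 is a methylene end and C2 holds the varied group. In the formyl member this alkene is acrolein, and in the trifluoromethyl member it is trifluoropropene.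

In both reactions two new bonds form: C6-C7 joins the sulfine carbon to the methylene end, and O8-C2 joins the sulfine oxygen to the substituted alkene carbon. No bond breaks outright. C6-S1 drops to a single bond, and C7-C2 drops to a single bond. The varied group sits directly on C2, an atom that takes a new bond, and it stays outside the new ring. Each product is a saturated five-membered ring of C6, S1, O8, C2 and C7, with the isopropyl group on C6 and the varied group on C2.

The zero of both barriers is the separated molecules; gaps of 1.0 kcal/mol or less are left uncalled; every barrier below is computed at B3LYP-D3(BJ)/def2-SVP in the gas phase; no structure is optimised anew for the other kind of energy: geometries and harmonic frequencies are those of B3LYP-D3(BJ)/def2-SVP; 298.15 K and 1 atm, ideal gas, are the conditions of the free energies; the free energy, unlike the electronic energy, counts that two separate molecules give up free motion to reach one saddle point.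

In electronic energy the calculation gives 4.6 kcal/mol for the formyl member and 7.9 kcal/mol for the trifluoromethyl member, a gap of 3.3 kcal/mol with the formyl member as the lower.

The formyl member's barrier stands at 19.2 kcal/mol and the trifluoromethyl member's at 22.5 kcal/mol in free energy: the formyl member has the lower barrier, by 3.3 kcal/mol.

The formyl member's barrier moves by +14.6 kcal/mol from electronic energy to free energy, the trifluoromethyl member's by +14.6 kcal/mol; the gap, the trifluoromethyl member's barrier less the formyl member's, stays at +3.3 kcal/mol: unchanged to the tenth.

Among 436 counted pairs that 356 reactions of the class form, a gap moves by 0.4 kcal/mol in the median where a barrier moves by 14.8 kcal/mol (sizes alone), and by 0.8 kcal/mol or less in eight pairs of ten; where the gap is called in electronic energy, in 297 pairs, the order holds in free energy in 245, turns in none and is too close to call in 52; this pair is one of those counted.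

Where a further pair of the class comes in, what the gap is in electronic energy serves as the estimate in free energy, and eight of ten stay within 0.8 kcal/mol of that; the barriers themselves move at least twice as far: 14.8 kcal/mol in the median against 0.4 kcal/mol; what is counted is what the change of the kind of energy does to a pair's gap, not the error of the harmonic treatment.

For this pair the gap's move is 0.0 kcal/mol: within the 0.8 kcal/mol that covers eight cases of ten; the pair's order holds: the formyl member has the lower barrier in electronic energy and in free energy.

How often such an estimate holds was counted on some computed cases of the class; for further cases it may hold less often.

The def2-SVP basis is too small for the bonds of oxidised sulfur. Outside that comparison, on the same geometries, the more reliable ωB97M-V/def2-TZVP gives electronic barriers of 16.9 kcal/mol for the formyl member and 19.5 kcal/mol for the trifluoromethyl member.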